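How high is the barrier of this step, and what margin should I keep on a further step of its kind?

Start with what the drawing shows, `C[NH:7][C:4](=O)[O:3][CH:8]=O>>C[NH:7][CH:8]=O.O=[C:4]=[O:3]`: one open chain in which C4 carries a doubly bonded oxygen and stands between N7 and O3. The class of this step gathers steps that start from one molecule, drawn from two public data sets and recomputed at one level, in each of which, as here, a carbon-nitrogen bond forms, a carbon-nitrogen bond breaks, a carbon-oxygen bond breaks and a carbon-oxygen single bond becomes a double bond. Of a structure only the changing bonds, and which of them have an atom in common, decide on membership; 10 non-hydrogen atoms is the largest member's size.

Take the reacting atoms one at a time. N7 bears a methyl group and one hydrogen beside its bond to C4. O3 is the bridging oxygen between C4 and C8. C8 is a formyl carbon, with one hydrogen and a doubly bonded oxygen of its own.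

Now the changes, bond by bond. N7-C8 forms, a new bond between the nitrogen and the formyl carbon. C8-O3 breaks, and C4-N7 breaks as well. C4-O3 rises to a double bond. At the saddle point, N7, C4, O3 and C8 make up a ring of four atoms. What is new in the products is this: N7 now bears C8, which gives the amide `CNC=O`, and C4 has double bonds to both its oxygens, which gives carbon dioxide `O=C=O`.

B3LYP-D3(BJ)/def2-SVP, gas phase, for energies, geometries and harmonic frequencies alike; in this class one molecule passes through the saddle point, and both barriers count from the minimum at the reactant end of the path. At absolute zero the vibrations still hold energy, the zero-point energy; its change up to the saddle point corrects the electronic barrier. This step has an electronic barrier of 34.4 kcal/mol; with zero-point energy it stands at 33.8 kcal/mol: a correction of -0.6 kcal/mol. -1.9 kcal/mol is the median correction over 123 of the class's steps, and -2.9 kcal/mol to -1.2 kcal/mol holds four in five of them; the step told here lies over that range. Taking 1.9 kcal/mol off the electronic barrier of each of these steps gave the one with zero-point energy to within 1.0 kcal/mol in at least four cases in five: the margin to keep. On this step the rule predicts 32.5 kcal/mol, the calculation finds 33.8 kcal/mol, 1.3 kcal/mol away, outside the margin.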